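A forecaster who sees only these structures would look first at the two ends that have to meet: `O=[N+]([O-])c1ccc([N:2]=[N+:3]=[N-:1])cc1.CC(=O)[C:7](C)=[CH2:9]>>CC(=O)[C@@:7]1(C)[N:2](c2ccc([N+](=O)[O-])cc2)[N:3]=[N:1][CH2:9]1`. As drawn, from left to right, this step is a 1,3-dipolar cycloaddition of an azide to an alkene. Partner A is `[N-:1]=[N+:3]=[N:2]c1ccc([N+](=O)[O-])cc1`, which bears N1, N2 and N3, and partner B is `[CH2:9]=[C:7](C)C(C)=O`, which bears C7 and C9.

Let us go through the drawing slowly, from left to right. The azide chain runs N2, N3, N1, and N2 carries the aryl ring with its nitro group at the para position. The double bond runs from C7 to C9. C7 carries a methyl group and an acetyl group, and C9 is a methylene end. Two bonds form, N2-C7 and N1-C9, and the product holds a ring of five atoms: C7, N2, N3, N1 and C9.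

Now we stand where the forecaster stood, with the drawing and nothing else. The forecaster reasoned that the azide would donate electrons into the double bond. It mistook N1 for the more nucleophilic end of the azide, which is in fact the substituted nitrogen N2, and it reasoned that C9 would be the electrophilic end of the double bond. The forecaster expected N1-C9 to be clearly the shorter contact at the saddle point. It expected N2-C7 to stay longer, with the methyl and acetyl groups on C7 and the aryl ring on N2 holding it back.

The barrier came next on the board. The forecaster argued that the nitro group should weaken the azide as a donor and push the barrier up somewhat. It thought that the methyl group on C7 would add a further cost. It expected the carbonyl to keep activating the double bond through conjugation. The forecaster concluded that these effects could be rolled into one figure for the barrier, and it judged that each contact could be given a length as well.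

There remained the look of the transition state. The forecaster reasoned that neither new bond would be close to its final length at the saddle point and that the carbons of the double bond would be only slightly pyramidalized. It concluded that the transition state would be central.

Now we turn to the calculation, and we take the saddle point itself as our starting place. It is a true one, with a single imaginary frequency of 368i cm-1. The path runs in one stage.

Next we want the height of that saddle point, and we fix our ground for it: the setting, unless another is named: enthalpy, PBE0-D3(BJ)/def2-TZVP//B3LYP-D3(BJ)/def2-SVP, the gas phase, with a barrier measured from the separated molecules. For this step the calculation gives a barrier that comes to 13.4 kcal/mol in enthalpy above the separated molecules at PBE0-D3(BJ)/def2-TZVP//B3LYP-D3(BJ)/def2-SVP in the gas phase. The blind forecast of 22.0 kcal/mol for the barrier in enthalpy above the separated molecules at PBE0-D3(BJ)/def2-TZVP//B3LYP-D3(BJ)/def2-SVP in the gas phase turned out 8.6 kcal/mol too high. The step as a whole, from the two partners to the ring, comes with a reaction energy that comes to -26.6 kcal/mol in enthalpy between the separate, relaxed molecules of the two sides at PBE0-D3(BJ)/def2-TZVP//B3LYP-D3(BJ)/def2-SVP in the gas phase.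

Let us write down the two contacts one at a time, starting with the one to the substituted carbon. The optimised structure has N2-C7 at 2.23 Å at the transition state. The forecast of 2.40 Å for N2-C7 turned out 0.17 Å too long. The contact at the methylene end is our next entry. Here the geometry shows N1-C9 at 2.00 Å. The forecast of 2.10 Å for N1-C9 turned out 0.10 Å too long, which counts as a hit. For scale we also write down N2-C7 at 1.48 Å at the product end of the path and N1-C9 at 1.47 Å.

We want a second measure of the saddle point. The bond orders are of Wiberg's kind, in the IAO basis and the charges are IAO charges, at B3LYP-D3(BJ)/def2-SVP. The two forming bonds show an N2-C7 bond order of 0.26 at the transition state and an N1-C9 bond order of 0.45. The azide chain and the double bond carry an N2-N3 bond order of 1.38, an N1-N3 bond order of 2.06 and a C7-C9 bond order of 1.44. N2-C7 has made 28% of its change in bond order, and N1-C9 has made 45% of its change in bond order. On average the two forming bonds stand at 36% of their change in bond order. Turning to the motion at the saddle point, N2-C7 makes up 29% of the stretching of the two forming bonds in the imaginary mode, and N1-C9 makes up 71% of the stretching of the two forming bonds in the imaginary mode. The blind forecast that the transition state would be central does not hold: the saddle point is early.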